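What could the forecaster see? It saw the drawn structures, the bonds that change, the level and the medium. Every number of the calculation stayed out of its sight. The step as drawn is `Brc1cc[c:1]([O:7]/[CH:2]=[N:3]/c2ccccc2)cc1>>Brc1cc[c:1]([N:3](c2ccccc2)[CH:2]=[O:7])cc1`. The step drawn here, read from left to right, is a Chapman rearrangement.

What can be read off the drawing? On the left, C1 of the bromophenyl ring carries O7. O7 is joined to C2, C2 is double-bonded to N3, and N3 carries a phenyl ring. The bromine stands para to C1. On the right, C1 is bonded to N3, and O7 is the carbonyl oxygen on C2. So C1-N3 forms and C1-O7 breaks, while O7-C2 rises to a double bond and C2-N3 drops to a single bond.

That much is certain, and the rest has to be inferred. The forecaster pictured a substitution at the ring carried out within the molecule. It reasoned that the nitrogen lone pair would attack C1 and that C1-O7 would be cleaved. The forecaster judged it costly that one tight geometry would hold both changing bonds on C1. It argued that the phenyl ring on nitrogen would weaken the attack by drawing on the lone pair. It expected only weak help from the bromine. The forecaster guessed a barrier from these costs. It reasoned that the drive toward a carbonyl and an amide would leave the carbon-oxygen bond stretched and the carbon-nitrogen bond partly formed. The forecaster guessed a length for each of these two bonds. It concluded that the transition state would be central.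

Each of these claims needs its number. Where does the breaking bond begin, and how far has it stretched at the saddle point? The calculation starts from C1-O7 measuring 1.38 Å at the reactant end of the path. The optimised structure has C1-O7 measuring 1.79 Å at the transition state. The forecast of 1.78 Å for C1-O7 came out 0.01 Å too short, which counts as a hit.

And the forming bond? Its destination is C1-N3 measuring 1.43 Å at the product end of the path, and the optimised structure has C1-N3 measuring 1.90 Å at the transition state. The forecast of 1.95 Å for C1-N3 came out 0.05 Å too long, which counts as a hit.

Lengths leave open how much bonding is present. The charges are IAO charges and the bond orders are of Wiberg's kind, in the IAO basis, at B3LYP-D3(BJ)/def2-SVP. The computed structure carries C1-N3 with a bond order of 0.47 at the transition state and C1-O7 with a bond order of 0.51. Within the unit that links them stand O7-C2 with a bond order of 1.35 and C2-N3 with a bond order of 1.53. How far has each changing bond travelled? C1-N3 has covered 46% of the way to its product bond order, and C1-O7 has covered 48% of the way to its product bond order. The two forming and breaking bonds have made 47% of their change in bond order on average. At the transition state, C1-O7 and C1-N3 are about equally far along, and the calculation assigns a synchronicity of 0.97 at the transition state. The path has a single stage. The blind forecast that the transition state would be central holds: this is a central transition state.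

What about the charges on the two heteroatoms? Oxygen pairs -0.28 e on O7 at the reactant end of the path with -0.38 e on O7 at the transition state. Nitrogen pairs -0.32 e on N3 at the reactant end of the path with -0.23 e on N3 at the transition state.

Only the energy remains to be asked about, and its terms must be fixed beforehand. Unless something else is named, an energy here is an electronic energy with zero-point energy at ωB97M-V/def2-TZVP on geometries from B3LYP-D3(BJ)/def2-SVP in the gas phase, and a barrier is counted from the reactant at its lowest located minimum. What separates the two ends of the step? The calculation gives a reaction energy of -17.5 kcal/mol in electronic energy with zero-point energy between the separate, relaxed molecules of the two sides at ωB97M-V/def2-TZVP//B3LYP-D3(BJ)/def2-SVP in the gas phase.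

Does a continuum medium matter for the climb? Going from the gas phase to the SMD (solvation model based on density) continuum model of toluene at B3LYP-D3(BJ)/def2-SVP, in electronic energy, lowers the barrier, counted from the reactant at its lowest located minimum, by 1.5 kcal/mol. Going from the gas phase to the SMD (solvation model based on density) continuum model of acetonitrile at B3LYP-D3(BJ)/def2-SVP, in electronic energy, lowers the barrier, counted from the reactant at its lowest located minimum, by 2.9 kcal/mol.

How much hangs on the choice of method, and what is the barrier itself? On the geometries optimised at B3LYP-D3(BJ)/def2-SVP, the saddle point's and those of the minima on both sides, the barrier in electronic energy with zero-point energy above the reactant at its lowest located minimum in the gas phase comes to 42.7 kcal/mol at B3LYP-D3(BJ)/def2-SVP, 47.1 kcal/mol at M06-2X/6-31G(d), 44.5 kcal/mol at ωB97X-D/def2-SVP, 43.2 kcal/mol at ωB97X-D/def2-TZVP and 42.9 kcal/mol at ωB97M-V/def2-TZVP. The blind forecast of 37.0 kcal/mol for the barrier in electronic energy with zero-point energy above the reactant at its lowest located minimum at ωB97M-V/def2-TZVP//B3LYP-D3(BJ)/def2-SVP in the gas phase came out 5.9 kcal/mol too low.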